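What does the step `C/[N:4]=[CH:1]/[CH:2]=[C:6](/c1cccc([N+](=O)[O-])c1)[CH3:7]>>C[NH:4]/[CH:1]=[CH:2]\[C:6](c1cccc([N+](=O)[O-])c1)=[CH2:7]` cost, and how does its transition state look?

Let us begin with somebody who had only the drawing in front of them. The forecaster could see the two structures and the bonds that change, and it could see no number of the calculation.

Read the drawing the same way. H7 starts on C7, the carbon of a methyl group on C6. C6 also carries the nitrophenyl group and is double-bonded to C2. C2 is single-bonded to C1, and C1 is double-bonded to N4, which bears the other methyl group. H7-C7 breaks and H7-N4 forms. Along the chain, C7-C6 rises to a double bond and C2-C1 rises to a double bond, while C6-C2 drops to a single bond and C1-N4 drops to a single bond. The step drawn here, read from left to right, is a [1,5] sigmatropic shift of hydrogen from a methyl group, cis to the imine carbon and facing the lone pair of nitrogen, to the nitrogen of a 1-azadiene, giving a dienamine.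

From these structures the forecaster reasoned that the chain would have to fold until C7 and N4 came within reach of one hydrogen. It thought that this fold would cost some conjugation. It reasoned that nitrogen would be a somewhat better hydrogen acceptor than carbon, and that this would lower the barrier slightly. The nitrophenyl group was thought to have only a minor influence, since it would stand remote from the migrating hydrogen. The forecaster concluded with a single figure for the free-energy barrier.

Then came the geometry. The forecaster argued that the hydrogen would sit roughly midway between the two heavy atoms with both partial bonds considerably stretched. The forecaster assumed that a nitrogen-hydrogen bond would be intrinsically shorter than a carbon-hydrogen bond, so it expected the forming bond to stay the shorter one at the transition state. It pictured the hydrogen as essentially shared, and it judged that transition state central.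

Now we can turn to the calculation. For the energies that come next, the setting, unless another is named: free energy (low modes after Grimme, 1 atm), ωB97M-V/def2-TZVP//B3LYP-D3(BJ)/def2-SVP, the gas phase, with a barrier measured from the reactant at its lowest located minimum.

The climb from `C/N=C/C=C(\C)c1cccc([N+](=O)[O-])c1` comes out as a barrier of 25.3 kcal/mol at ωB97M-V/def2-TZVP//B3LYP-D3(BJ)/def2-SVP in the gas phase, in free energy (low modes after Grimme, 1 atm), above the reactant at its lowest located minimum. The blind forecast of 32.0 kcal/mol for the barrier in free energy (low modes after Grimme, 1 atm) above the reactant at its lowest located minimum at ωB97M-V/def2-TZVP//B3LYP-D3(BJ)/def2-SVP in the gas phase came out 6.7 kcal/mol too high. Between the two ends of the step, with `C=C(/C=C\NC)c1cccc([N+](=O)[O-])c1` as the product, the calculation has a 2.7 kcal/mol reaction energy at ωB97M-V/def2-TZVP//B3LYP-D3(BJ)/def2-SVP in the gas phase, in free energy (low modes after Grimme, 1 atm), between the reactant and the product, each at its lowest located minimum.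

Next, take the hydrogen itself. The methyl carbon starts out with H7-C7 at 1.09 Å at the reactant end of the path, and the transition state has H7-C7 at 1.40 Å at the transition state. The forecast of 1.40 Å for H7-C7 came out exactly right, which counts as a hit. On the nitrogen side, the product holds H7-N4 at 1.02 Å at the product end of the path, and the computed transition state holds H7-N4 at 1.31 Å at the transition state. The forecast of 1.32 Å for H7-N4 came out 0.01 Å too long, which counts as a hit.

To look at the electrons we need one convention: charges are IAO charges and bond orders are Wiberg bond orders in the IAO basis, at B3LYP-D3(BJ)/def2-SVP. The moving atom carries 0.17 e on H7 at the reactant end of the path and 0.22 e on H7 at the transition state. The methyl carbon has -0.40 e on C7 at the reactant end of the path and -0.47 e on C7 at the transition state. The nitrogen shows -0.26 e on N4 at the reactant end of the path and -0.26 e on N4 at the transition state.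

Now the bonds at the top of the climb. The two bonds to the moving hydrogen stand at a bond order of 0.45 for H7-N4 and a bond order of 0.44 for H7-C7. Along the chain, the optimised structure has a bond order of 1.30 for C7-C6 and a bond order of 1.33 for C2-C1. The remaining two chain bonds show a bond order of 1.43 for C6-C2 and a bond order of 1.55 for C1-N4. Along the path the bonds change in one stage. H7-N4 has made 50% of its change in bond order at the transition state, and H7-C7 has made 53% of its change in bond order. The two forming and breaking bonds have made 51% of their change in bond order on average. H7-C7 and H7-N4 are about equally far along at the transition state.

As to the look of the saddle point, the blind forecast that the transition state would be central holds: this is a central transition state.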